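`[H]/[N:7]=[C:2](\C)[CH:3](C)/[C:6](C)=[N:4]\[H]`

One bond has to be made, N7-H4, and two have to be broken, H4-N4 and C3-C6. The reactant `[H]/[N:7]=[C:2](\C)[CH:3](C)/[C:6](C)=[N:4]\[H]` carries two imine groups on one carbon. C3 bears a methyl group and a hydrogen and is joined to both imine carbons, C2 and C6. Each imine carbon holds a methyl group, and each imine nitrogen, N7 and N4, holds one hydrogen. The hydrogen that moves is H4, which starts on N4. The products are the nitrile `C[C:6]#[N:4]` and the amino alkene `C/[C:2]([NH2:7])=[CH:3]/C`. Reading reactant against products gives the remaining changes. C6-N4 rises to a triple bond in the nitrile. C2-C3 rises to a double bond in the amino alkene. C2-N7 drops to a single bond, and N7 ends with two hydrogens. The whole process is written as `[H]/[N:7]=[C:2](\C)[CH:3](C)/[C:6](C)=[N:4]\[H]>>C[C:6]#[N:4].C/[C:2]([NH2:7])=[CH:3]/C`. The reacting atoms H4, N4, C6, C3, C2 and N7 form a ring of six atoms at the transition state, and every bond that changes lies on that ring.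

Several things are open. Where on the path does the transition state lie? How far have the hydrogen transfer and the carbon-carbon cleavage come there? Do the bonds change in a single sweep or in separate phases? How high is the barrier?

Two conventions are needed for the walk along the path. For all energies, energies are given in electronic energy at B3LYP-D3(BJ)/def2-SVP in the gas phase, unless something else is named, and a barrier is counted from the minimum at the reactant end of the path. For the measure of bonding, the bond orders are of Wiberg's kind, in the IAO basis.

The walk starts at the reactant end, where the things to look at are the gap between H4 and N7 and the length of the bond from C3 to C6. In the calculation, 2% into the stretch of the path in which the bonds change, the electronic energy at B3LYP-D3(BJ)/def2-SVP in the gas phase stands at 5.4 kcal/mol above the minimum at the reactant end of the path; N7-H4 is 1.83 Å long (bond order 0.09), H4-N4 is 1.04 Å long (0.82), C3-C6 is 1.58 Å long (0.91).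

The next thing to locate is the top of the profile. According to the computed path, the transition state comes at 41% of the stretch of the path in which the bonds change. In terms of bond change, judged by how far the bond changes have come, the transition state is central. The hydrogen transfer is set against the cleavage there, and at the transition state, C3-C6 is less advanced than N7-H4. For the bond that releases the hydrogen, at the transition state, C3-C6 is less advanced than H4-N4.

Beyond the top, the point of interest is where H4 now stands between the two nitrogens and what remains between C3 and C6. On the product side of the saddle point, 50% into the stretch of the path in which the bonds change, the electronic energy at B3LYP-D3(BJ)/def2-SVP in the gas phase stands at 29.3 kcal/mol above the minimum at the reactant end of the path; N7-H4 is 1.09 Å long (bond order 0.70), H4-N4 is 1.60 Å long (0.20), C3-C6 is 2.02 Å long (0.38).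

On the question of phases, along the path the bonds change in one stage.

The height remains. The path's own top corresponds to a barrier in electronic energy above the minimum at the reactant end of the path at B3LYP-D3(BJ)/def2-SVP in the gas phase that comes to 30.8 kcal/mol. A single-point energy on the same geometries yields a barrier in electronic energy above the minimum at the reactant end of the path at ωB97M-V/def2-TZVP//B3LYP-D3(BJ)/def2-SVP in the gas phase that comes to 36.4 kcal/mol.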